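For the step `[OH:7][CH2:4][CH3:2].ON[CH:5]=[CH2:3]>>[O:7]=[CH2:4].ON[CH:5]([CH3:3])[CH3:2]`, which bonds change between the named atoms, how far apart do the barriers from two kinds of calculation lie, and what is to be allowed for on a next step of its class?

In this step ethanol, `[CH3:2][CH2:4][OH:7]`, brings a hydroxyl group and a methyl group to the reacting atoms: O7 is bonded to C4 and carries H7, and C2 is the methyl carbon on C4. The partner `[CH2:3]=[CH:5]NO` has a carbon-carbon double bond, C5-C3, with a hydroxyamino group on C5 through its nitrogen. Steps of two public data sets, computed anew, with the same pattern of forming, breaking and order-changing bonds between the same elements make up its class.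

C4 also carries two hydrogens, C5 carries one hydrogen, and C3 is a methylene end with two hydrogens. The hydroxyamino group lies outside the set of reacting atoms, and its nitrogen stays on C5. No atom carries a formal charge in any of the four structures.

Two bonds break, O7-H7 and C4-C2, and two bonds form, H7-C3 and C2-C5. The hydrogen H7 passes from O7 to C3, and the methyl carbon C2 passes from C4 to C5. C4-O7 rises to a double bond, and C5-C3 drops to a single bond. The six atoms H7, O7, C4, C2, C5 and C3 make up the ring of the reacting atoms at the saddle point. New in the products are the carbonyl group of formaldehyde, `[CH2:4]=[O:7]`, with its two hydrogens on C4, and, in `[CH3:3][CH:5]([CH3:2])NO`, a carbon C5 that bears the nitrogen, one hydrogen and two methyl groups, C2 and C3.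

Geometries from B3LYP-D3(BJ)/def2-SVP; on them electronic energies in the gas phase, barriers from the separated molecules. The barrier of this step: 77.0 kcal/mol at M06-2X/def2-TZVP; 76.0 kcal/mol at ωB97M-V/def2-TZVP; the move, -1.0 kcal/mol. Its class, 68 steps computed alike, has a median of -0.3 kcal/mol for that change, with eight of ten from -1.1 kcal/mol to +1.4 kcal/mol: this step lies inside that span. A small median move, -0.3 kcal/mol: what counts on a next step of this class computed alike is the allowance, 1.7 kcal/mol around the barrier at M06-2X/def2-TZVP with the median added: it held in eight of ten or more of these steps. This step's own sum, 76.7 kcal/mol, misses its barrier at ωB97M-V/def2-TZVP by 0.7 kcal/mol: within the allowance; taken as it is, the barrier at M06-2X/def2-TZVP misses that at ωB97M-V/def2-TZVP by 1.0 kcal/mol; this step is one of the 68 steps counted.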